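`CCC(=O)[C:1]1=[CH:4][O:2][C:7]1(C)C>>CCC(=O)[C:1]([CH:4]=[O:2])=[C:7](C)C`

`C[C:7]1(C)[O:2][CH:4]=[C:1]1Br>>C[C:7](C)=[C:1](Br)[CH:4]=[O:2]`

The pair shown is made of two reactions of a single class: from left to right as drawn, a four-electron ring opening of a 2H-oxete each time.

The propanoyl member and the bromo member start from the same kind of ring: four atoms, three of them carbon and one oxygen, with two methyl groups on one of the carbons. Read round the left-hand side, C1 is double-bonded to C4, C4 carries one hydrogen and is joined to O2, O2 is joined to C7, and C7, the carbon with the two methyl groups, closes back onto C1. On the right-hand side each member is an open chain. O2-C7 breaks, so the ring is gone. O2-C4 rises to a double bond, and C4 is then an aldehyde carbon. C1-C7 rises to a double bond, and C4-C1 drops to a single bond. The one group that is changed stands on C1: a propanoyl group, attached through its carbonyl carbon, in the propanoyl member, and a bromo group in the bromo member. On both sides of each reaction this group therefore sits directly on an atom whose bonds change. That atom, C1, is bonded to C4 and C7 on both sides. The bond O2-C7 does not include C1, but its end C7 is next to it.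

Neither the kind of energy nor the medium changes: each number is an electronic reaction energy in the gas phase; either member's reaction energy is a difference between the reactant and the product, each at its lowest located minimum: right-hand side less left-hand side; which member has the lower, that is the more negative, reaction energy is said only for differences above 1.0 kcal/mol; the same structures, those optimised at B3LYP-D3(BJ)/def2-SVP, are used at both levels.

The reaction energies at M06-2X/def2-TZVP are -13.4 kcal/mol (the propanoyl member) and -21.4 kcal/mol (the bromo member); the bromo member's reaction energy is the lower of the two, by 8.0 kcal/mol.

Taken at ωB97M-V/def2-TZVP, the reaction energy is -12.9 kcal/mol in the propanoyl member's case and -21.4 kcal/mol in the bromo member's, so that the bromo member lies 8.5 kcal/mol lower.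

The difference, the bromo member's reaction energy less the propanoyl member's, is what a formal exchange would cost or give: the bromo member's reaction forwards together with the propanoyl member's backwards.

As the level changes, the propanoyl member's reaction energy shifts by +0.5 kcal/mol, the bromo member's by 0.0 kcal/mol: the difference goes from -8.0 kcal/mol to -8.5 kcal/mol, a change of 0.5 kcal/mol.

For 368 pairs from 264 reactions of the class, signs aside, the median is 0.3 kcal/mol for a reaction energy's shift and 0.4 kcal/mol for a difference's change, and 0.8 kcal/mol bounds the change in eight pairs out of ten; 296 pairs can be ranked at M06-2X/def2-TZVP, and at ωB97M-V/def2-TZVP the ranking is unchanged in 280, reversed in none and lost, as too close, in 16; this pair is part of that count.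

On a further pair from this class, no correction is applied: the difference at M06-2X/def2-TZVP is taken over at ωB97M-V/def2-TZVP, and eight times out of ten that misses by 0.8 kcal/mol or less; the lower member stays the lower in 280 of 296 pairs that can be ranked; single reaction energies are shifted no more than differences in this class: 0.3 kcal/mol against 0.4 kcal/mol in the median; the 0.8 kcal/mol reflects how the differences scatter, not how accurate either level is.

This pair's own difference changes by 0.5 kcal/mol between the two settings, within the rule's 0.8 kcal/mol; the ranking is the same both times: the bromo member lies lower at M06-2X/def2-TZVP and at ωB97M-V/def2-TZVP.

How often such an estimate holds was counted on some computed cases of the class; for further cases it may hold less often.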